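`C[CH:4]=[N+:9]=[N-:1].CC[CH:6]=[S:7]`

A methyl group sits on the diazo carbon C4 and an ethyl group on the thiocarbonyl carbon C6 in the reaction drawn as `C[CH:4]=[N+:9]=[N-:1].CC[CH:6]=[S:7]>>CC[C@H:6]1[N:1]=[N:9][C@@H:4](C)[S:7]1`. As drawn, from left to right, this step is a 1,3-dipolar cycloaddition of a diazo compound to a thiocarbonyl group.

On the left stand two separate molecules, each neutral overall. Diazoethane carries a formal positive charge on its central nitrogen N9 and a formal negative charge on its terminal nitrogen N1, and a double bond joins C4 to N9. Propanethial has a double bond between C6 and its sulfur S7. On the right stands one molecule, a five-membered ring of one sulfur, two nitrogens and two carbons, with no formal charge on any atom. Two bonds form: C4-S7 forms between the diazo carbon and the sulfur, and N1-C6 forms between the terminal nitrogen and the thiocarbonyl carbon. C4-N9 drops to a single bond, and S7-C6 drops to a single bond. C4 and C6 are stereocentres in the ring, and the drawing fixes the configuration at both.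

Each reaction energy is the difference between the separate, relaxed molecules of the two sides: what the product side has, less what the reactant side has; the geometries, the harmonic frequencies and the energies all come from one level, B3LYP-D3(BJ)/def2-SVP in the gas phase; throughout this class two molecules become one; each species counts as an ideal gas at 1 atm, 298.15 K. This step has an electronic reaction energy of -36.7 kcal/mol; in free energy it stands at -18.3 kcal/mol: a correction of +18.4 kcal/mol. +15.3 kcal/mol is the entropy term by itself: two freely moving molecules have become one, which trades translation and rotation for vibration; beside the entropy term stands +3.1 kcal/mol of zero-point energy and thermal enthalpy. Leaving the class aside and counting all 22,021 computed steps in which two molecules become one, none larger than 28 non-hydrogen atoms, around a median of +18.1 kcal/mol, four in five of the corrections lie from +16.1 kcal/mol to +19.7 kcal/mol; so a step of no known class is estimated by its electronic reaction energy plus 18.1 kcal/mol, with 2.0 kcal/mol as the margin. That count is mostly of cycloadditions, though, and a whole class of any kind can lie outside its margin, often at about 15 kcal/mol. In this class by itself 71 steps are counted: a median correction of +17.6 kcal/mol, with four in five from +16.5 kcal/mol to +18.5 kcal/mol; the step told here stands inside that range. To estimate the reaction energy in free energy of a further step of this class, add 17.6 kcal/mol to its electronic reaction energy and allow 1.1 kcal/mol (how far that range reaches from its median); the two margins come from how far the corrections scatter; the error of the level itself is in neither. Here the rule by the count of molecules yields -18.6 kcal/mol and the calculation -18.3 kcal/mol: a gap of 0.3 kcal/mol, inside that rule's margin of 2.0 kcal/mol. Worked with the class's median, -36.7 kcal/mol plus 17.6 kcal/mol comes to -19.1 kcal/mol, 0.8 kcal/mol from the computed -18.3 kcal/mol, inside the class's margin of 1.1 kcal/mol; on this step the rule by the count of molecules is the closer of the two.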